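In `C[C:6](=[O:2])/[CH:4]=[CH:9]/C(F)(F)F.C[C:1](c1ccco1)=[CH2:3]>>C[C:6]1=[CH:4][C@H:9](C(F)(F)F)[C@@:1](C)(c2ccco2)[CH2:3][O:2]1`, a trifluoromethyl group stands on C9 of the enone, and a methyl group stands on the carbonyl carbon C6, which also bears O2. C4 links C6 to C9. In the other partner, C1 carries a methyl group and a furyl ring, while C3 is a methylene end. C9-C1 and O2-C3 form, and a ring of six atoms closes through O2, C6, C4, C9, C1 and C3. C6-O2, C9-C4 and C1-C3 each drop to a single bond, and C4-C6 rises to a double bond.

As drawn, from left to right, this step is a hetero-Diels-Alder reaction of a heterodiene with an alkene.

From the structures one would expect the trifluoromethyl group to pull electron density out of the heterodiene. The forecaster expected a strong polar match, with C3 of the alkene attacking the oxygen end, but was mistaken to call that pairing a match, since the electrophilic end of the heterodiene is C9, not the oxygen. The forecaster argued that the quaternary centre at C1 and the trifluoromethyl-bearing centre beside it would add to the cost of the barrier. For the overall balance, the forecaster reasoned that two pi bonds would be traded for two sigma bonds, including a strong carbon-oxygen bond. Lost conjugation in both partners and the quaternary centre should cost some stabilisation, but the net change should still be exothermic.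

Turning to the calculation, the level is ωB97M-V/def2-TZVP//B3LYP-D3(BJ)/def2-SVP in the gas phase, the energies are given in electronic energy and a barrier is counted from the separated molecules, unless something else is named. For the bare electronic energy the calculation gives a 30.4 kcal/mol barrier at ωB97M-V/def2-TZVP//B3LYP-D3(BJ)/def2-SVP in the gas phase, in electronic energy, above the separated molecules. The blind forecast of 18.0 kcal/mol for the barrier in electronic energy above the separated molecules at ωB97M-V/def2-TZVP//B3LYP-D3(BJ)/def2-SVP in the gas phase lies 12.4 kcal/mol under the calculated value.

The same saddle point can be quoted in other kinds of energy. Zero-point energy comes next, with a 31.8 kcal/mol barrier at ωB97M-V/def2-TZVP//B3LYP-D3(BJ)/def2-SVP in the gas phase, in electronic energy with zero-point energy, above the separated molecules. In enthalpy the count stands at a 31.0 kcal/mol barrier at ωB97M-V/def2-TZVP//B3LYP-D3(BJ)/def2-SVP in the gas phase, in enthalpy, above the separated molecules. Free energy brings a 46.2 kcal/mol barrier at ωB97M-V/def2-TZVP//B3LYP-D3(BJ)/def2-SVP in the gas phase, in free energy (harmonic, 1 atm), above the separated molecules. The treatment of low modes then gives a 46.7 kcal/mol barrier at ωB97M-V/def2-TZVP//B3LYP-D3(BJ)/def2-SVP in the gas phase, in free energy (low modes after Grimme, 1 atm), above the separated molecules. A standard state names the reference at which the free energy of a species is quoted, and for a dissolved species that reference is a concentration of a mole per litre. On that reference the harmonic treatment stands at a 44.3 kcal/mol barrier at ωB97M-V/def2-TZVP//B3LYP-D3(BJ)/def2-SVP in the gas phase, in free energy (harmonic, 1 M), above the separated molecules, and the low-mode treatment at a 44.8 kcal/mol barrier at ωB97M-V/def2-TZVP//B3LYP-D3(BJ)/def2-SVP in the gas phase, in free energy (low modes after Grimme, 1 M), above the separated molecules.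

The count can also start from the complex that the two partners form. From that minimum the calculation has a 38.6 kcal/mol barrier at ωB97M-V/def2-TZVP//B3LYP-D3(BJ)/def2-SVP in the gas phase, in electronic energy, above the complex of the two partners. The free-energy counterpart is a 41.9 kcal/mol barrier at ωB97M-V/def2-TZVP//B3LYP-D3(BJ)/def2-SVP in the gas phase, in free energy (harmonic, 1 atm), above the complex of the two partners. Counted from the complex of the two partners the barrier in electronic energy at B3LYP-D3(BJ)/def2-SVP in the gas phase is 11.0 kcal/mol higher than counted from the separated molecules. The depth of the complex is no sharp number here: in a double-zeta basis close partners borrow each other's basis functions, and that lowers both the complex and the transition state by a few kcal/mol against the separated molecules.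

Now the end of the path. The step has a -21.0 kcal/mol reaction energy at ωB97M-V/def2-TZVP//B3LYP-D3(BJ)/def2-SVP in the gas phase, in electronic energy, between the minima at the two ends of the path. It also shows a -17.3 kcal/mol reaction energy at B3LYP-D3(BJ)/def2-SVP in the gas phase, in electronic energy, between the minima at the two ends of the path. The calculation assigns it a -29.1 kcal/mol reaction energy at ωB97M-V/def2-TZVP//B3LYP-D3(BJ)/def2-SVP in the gas phase, in electronic energy, between the separate, relaxed molecules of the two sides. The blind forecast of -26.0 kcal/mol for the reaction energy in electronic energy between the separate, relaxed molecules of the two sides at ωB97M-V/def2-TZVP//B3LYP-D3(BJ)/def2-SVP in the gas phase lies 3.1 kcal/mol over the calculated value.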